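State the height of the barrier of the step below and the place of its transition state on the path, working forward from the structures.

Start at the reactant end of the path, with the reaction as drawn: `C[C:6](=[CH2:4])[CH-:9][N+:2]#[C:5]C1CCCC1>>C[C:6]1=[CH:9][N:2]=[C:5](C2CCCC2)[CH2:4]1`. The reactant, `[CH2:4]=[C:6](C)[CH-:9][N+:2]#[C:5]C1CCCC1`, is built on an open chain of five atoms, C4, C6, C9, N2 and C5, taken in that order. C4 is a methylene end, drawn double to C6. C6 carries the methyl group and is joined to C9 by a single bond. C9 holds one hydrogen and the formal negative charge. N2 holds the formal positive charge and is drawn triple to C5, and C5 bears the cyclopentyl ring.

As drawn, from left to right, this step is a 1,5-electrocyclisation of a C-vinyl nitrile ylide.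

Now read the other side, `C[C:6]1=[CH:9][N:2]=[C:5](C2CCCC2)[CH2:4]1`. It is neutral as drawn and holds a new five-membered ring with one nitrogen in it. Going round that ring by the labels gives C4, C5, N2, C9, C6 and back to C4. The two ends of the chain are joined: C5-C4 forms. C9-C6 rises to a double bond and C6-C4 drops to a single bond. C5-N2 is drawn double here, where the reactant has it triple. C6 still carries the methyl group, C9 still holds its one hydrogen, and C4 is now a ring methylene bonded to C5 and C6. The formal charges on C9 and N2 are gone. What the drawings leave open is the energy between these two ends.

Two conventions hold from here on. Read every energy as electronic energy at B3LYP-D3(BJ)/def2-SVP in the gas phase unless the sentence names something else, and every barrier as measured from the minimum at the reactant end of the path. The bond orders are of Wiberg's kind, in the IAO basis.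

Along the path the bonds change in one stage. The atoms to watch are C5 and C4: 25% of the way along the stretch of the path in which the bonds change the electronic energy at B3LYP-D3(BJ)/def2-SVP in the gas phase lies 12.4 kcal/mol above the minimum at the reactant end of the path; C5-C4 measures 2.53 Å (bond order 0.25).

Where does the transition state lie? The transition state is reached at 32% of the stretch of the path in which the bonds change. How far has the forming bond C5-C4 come there? At the transition state the forming bond stands at 24% of its change in bond order; under 40% counts as early and over 60% as late, so it is early; the per cent of the stretch measures something else, the place on the way. How high is the barrier? The climb comes to a 12.8 kcal/mol barrier at B3LYP-D3(BJ)/def2-SVP in the gas phase, in electronic energy, above the minimum at the reactant end of the path. Beside it stands a 10.1 kcal/mol barrier at ωB97M-V/def2-TZVP//B3LYP-D3(BJ)/def2-SVP in the gas phase, in electronic energy, above the minimum at the reactant end of the path.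

Look again at C5 and C4: 75% of the way along the stretch of the path in which the bonds change the electronic energy at B3LYP-D3(BJ)/def2-SVP in the gas phase lies 7.3 kcal/mol below the minimum at the reactant end of the path; C5-C4 measures 1.94 Å (bond order 0.80).

From the point at 75% of that stretch the energy has 33.2 kcal/mol yet to fall to the minimum at the product end of the path. The calculation gives a -40.5 kcal/mol reaction energy at B3LYP-D3(BJ)/def2-SVP in the gas phase, in electronic energy, between the minima at the two ends of the path. On the same geometries the more reliable ωB97M-V/def2-TZVP gives this step a reaction energy of -49.1 kcal/mol.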